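As drawn, `C1CC1[CH2:2][Br:3]` is a primary bromide: C2 is a methylene carbon that carries Br3 on one side and a three-membered carbon ring on the other. The partner, `O[O-:8]`, is an anion with its formal charge on O8, and O8 is bonded to a second oxygen that bears the hydrogen. To reach `O[O:8][CH2:2]C1CC1` and `[Br-:3]`, O8-C2 forms and C2-Br3 breaks, and the negative charge ends up on bromine.

The forecaster reasoned that the oxygen next to O8 would make the anion an unusually reactive nucleophile toward saturated carbon. It reasoned that the small ring would leave the line of attack open and could support any positive character on C2. Bromide was expected to leave readily. The forecaster thought that the polar medium would hold on to the anion, and it expected this to bring the barrier up to an ordinary value for such a displacement. For the reaction energy the forecaster argued that a stronger bond to carbon would replace a weaker one and that the charge would pass to a large ion. It expected the medium's grip on the starting anion to keep the energy release moderate.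

Before any figure, the convention: barriers are counted from the separated molecules; the geometries were optimised in that medium too; unless something else is named they are given in electronic energy, in a conductor-like polarizable continuum model of acetonitrile, at ωB97M-V/def2-TZVP//B3LYP-D3(BJ)/ma-def2-SVP (with p functions on hydrogen). For this displacement the calculation finds a barrier in electronic energy above the separated molecules at ωB97M-V/def2-TZVP//B3LYP-D3(BJ)/ma-def2-SVP (with p functions on hydrogen) in a conductor-like polarizable continuum model of acetonitrile that comes to 4.7 kcal/mol. On the height of the climb, the blind forecast of 16.0 kcal/mol for the barrier in electronic energy above the separated molecules at ωB97M-V/def2-TZVP//B3LYP-D3(BJ)/ma-def2-SVP (with p functions on hydrogen) in a conductor-like polarizable continuum model of acetonitrile lies 11.3 kcal/mol over the calculated value. Across the whole step comes a reaction energy of -49.1 kcal/mol in electronic energy between the separate, relaxed molecules of the two sides at ωB97M-V/def2-TZVP//B3LYP-D3(BJ)/ma-def2-SVP (with p functions on hydrogen) in a conductor-like polarizable continuum model of acetonitrile. The blind forecast of -22.0 kcal/mol for the reaction energy in electronic energy between the separate, relaxed molecules of the two sides at ωB97M-V/def2-TZVP//B3LYP-D3(BJ)/ma-def2-SVP (with p functions on hydrogen) in a conductor-like polarizable continuum model of acetonitrile lies 27.1 kcal/mol over the calculated value.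

The same saddle point can be quoted from another starting point. The two partners form a complex on the way in, and from there the optimised structures give a barrier in electronic energy above the complex of the two partners at ωB97M-V/def2-TZVP//B3LYP-D3(BJ)/ma-def2-SVP (with p functions on hydrogen) in a conductor-like polarizable continuum model of acetonitrile that comes to 7.4 kcal/mol. At the level of the geometries themselves, counted from the complex of the two partners the barrier in electronic energy at B3LYP-D3(BJ)/ma-def2-SVP (with p functions on hydrogen) in a conductor-like polarizable continuum model of acetonitrile is 1.3 kcal/mol higher than counted from the separated molecules. Keep basis-set superposition in mind: with a double-zeta basis, partners that sit close use each other's basis functions, so the complex and the saddle point both come out a few kcal/mol too low relative to the separated molecules.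

Next the method is varied on fixed structures: keeping the structures of the saddle point and of the minima on both sides as B3LYP-D3(BJ)/ma-def2-SVP (with p functions on hydrogen) gave them, the barrier in electronic energy above the separated molecules in a conductor-like polarizable continuum model of acetonitrile is 4.5 kcal/mol at B3LYP-D3(BJ)/ma-def2-SVP (with p functions on hydrogen), 4.9 kcal/mol at M06-2X/def2-TZVP, 3.6 kcal/mol at PBE0-D3(BJ)/def2-TZVP and 4.7 kcal/mol at ωB97M-V/def2-TZVP.

Then the surroundings are varied. For the medium of the geometries, going from the gas phase to a conductor-like polarizable continuum model of acetonitrile at B3LYP-D3(BJ)/ma-def2-SVP (with p functions on hydrogen), both on the geometries optimised in a conductor-like polarizable continuum model of acetonitrile, in electronic energy, raises the barrier, counted from the separated molecules, by 23.6 kcal/mol. With the chlorinated solvent model, going from the gas phase to a conductor-like polarizable continuum model of dichloromethane at B3LYP-D3(BJ)/ma-def2-SVP (with p functions on hydrogen), both on the geometries optimised in a conductor-like polarizable continuum model of acetonitrile, in electronic energy, raises the barrier, counted from the separated molecules, by 21.7 kcal/mol. With the aqueous model, going from the gas phase to a conductor-like polarizable continuum model of water at B3LYP-D3(BJ)/ma-def2-SVP (with p functions on hydrogen), both on the geometries optimised in a conductor-like polarizable continuum model of acetonitrile, in electronic energy, raises the barrier, counted from the separated molecules, by 24.0 kcal/mol.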